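At the reactant end of the path every bond stands as drawn in `CC[C:2](=[O:6])/[CH:8]=[C:7](/C)[O:9][C:4](=O)c1ccncc1`. The acyl carbon C4 holds a carbonyl oxygen of its own and is bonded to O9. O9 is bonded to C7, which also carries a methyl group and a double bond to C8. C8 is bonded to C2, and C2 carries an ethyl group and a double bond to the ketone oxygen O6. So O6 and O9 are linked through a chain of three carbons, C2, C8 and C7. The acyl group also bears a pyridine ring of six atoms, one of them nitrogen, joined through the carbon opposite that nitrogen.

The labelled reaction is `CC[C:2](=[O:6])/[CH:8]=[C:7](/C)[O:9][C:4](=O)c1ccncc1>>CC/[C:2]([O:6][C:4](=O)c1ccncc1)=[CH:8]/[C:7](C)=[O:9]`. The step drawn here, read from left to right, is a 1,5-shift of an acyl group between the two oxygens of an enol ester of a 1,3-dicarbonyl compound.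

Reading the two sides against each other, O6-C4 forms and O9-C4 breaks, so C4 changes partners. On the chain, C2-C8 rises to a double bond and C7-O9 rises to a double bond, while O6-C2 drops to a single bond and C8-C7 drops to a single bond. The ketone oxygen of the product is therefore O9 on C7, and the new ester oxygen is O6 on C2. The pyridine ring, the ethyl group and the methyl group stand on the same atoms on both sides.

Along the path the calculation has to settle what the structures leave open. The level is B3LYP-D3(BJ)/def2-SVP in the gas phase and the energies are given in electronic energy, unless something else is named; a barrier is counted from the minimum at the reactant end of the path. Bond orders are Wiberg bond orders in the IAO basis.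

The atom to look at is C4, with its bonds to O6 and O9: at 24% of the stretch of the path in which the bonds change the electronic energy at B3LYP-D3(BJ)/def2-SVP in the gas phase is 7.7 kcal/mol above the minimum at the reactant end of the path, with O6-C4 at 2.11 Å (bond order 0.15), O9-C4 at 1.44 Å (0.86).

Where on the path does the transition state lie? The transition state lies at 51% of the stretch of the path in which the bonds change. The path runs in one stage.

How high does it stand? The climb comes to a barrier of 14.5 kcal/mol in electronic energy above the minimum at the reactant end of the path at B3LYP-D3(BJ)/def2-SVP in the gas phase. Beside it stands a barrier of 15.2 kcal/mol in electronic energy above the minimum at the reactant end of the path at ωB97M-V/def2-TZVP//B3LYP-D3(BJ)/def2-SVP in the gas phase.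

How far have the two bonds at C4 come there in bond order? The two forming and breaking bonds have made 50% of their change in bond order at the transition state, on average: by that measure (under 40% early, over 60% late) it is central; where it lies on the way, in per cent of the stretch, is another measure.

Do O6-C4 and O9-C4 change together, or one after the other? Along the path O6-C4 and O9-C4 change together. For the two midpoints, O6-C4 reaches half of its change at 50% of the stretch of the path in which the bonds change, and O9-C4 reaches half of its change at 52% of that stretch.

At the transition state, which of the two bonds has come further? At the transition state, O6-C4 and O9-C4 are about equally far along.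

Then the bond to look at is O9-C4, with O6-C4 beside it: at 98% of the stretch of the path in which the bonds change the electronic energy at B3LYP-D3(BJ)/def2-SVP in the gas phase is 3.7 kcal/mol above the minimum at the reactant end of the path, with O6-C4 at 1.40 Å (bond order 0.92), O9-C4 at 2.34 Å (0.06). The point at 98% of that stretch is not the path's end: its energy stands 3.2 kcal/mol above the minimum at the product end of the path. The calculation gives a reaction energy of 0.5 kcal/mol in electronic energy between the minima at the two ends of the path at B3LYP-D3(BJ)/def2-SVP in the gas phase.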